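`O=C(c1ccc(-c2cn3c(-c4ccc5cnccc5c4)cnc3cn2)cc1)[N:6]1[CH2:1][CH2:7][CH2:3][C@H:5]([NH2:2])[CH2:4]1`

We begin at the saturated ring C5-C4-N6-C1-C7-C3, and we put the whole molecule on the board: `O=C(c1ccc(-c2cn3c(-c4ccc5cnccc5c4)cnc3cn2)cc1)[N:6]1[CH2:1][CH2:7][CH2:3][C@H:5]([NH2:2])[CH2:4]1`. Inside that ring, C1 and C4 flank N6, while C7 and C3 are plain methylene carbons. C5 is the stereocentre, and it carries the amino nitrogen N2. N6 is an amide nitrogen: its carbonyl leads to a benzene ring, which holds at its far end a fused imidazole and pyrazine system, and that system in turn bears an isoquinoline. All of that aromatic chain hangs from N6, and the ring atoms are the ones we follow. The motion is a piperidine ring leaving its chair. The drawing leaves several things open, and we write them down as questions. Where does N2 stand on C5? Which shape does the ring reach on the far side? How deep does the pucker go at each stop? Does the amide nitrogen N6 stay trigonal along the way, or does it go pyramidal? How tall is the saddle, and how far apart do the minima lie? Energies and coordinates rest on OrbMol v2, which is a neural network potential. We take the starting shape first. In the chair, N2 on C5 is equatorial. The two minima are a chair and a twist-boat. The potential was built to copy ωB97M-V/def2-TZVPD. Now we follow the ring through its stops. The total pucker of the ring goes from 0.56 Å in the chair to 0.58 Å in the transition structure and to 0.75 Å in the twist-boat. The total of the bond angles around N6 reads 359° in the transition structure, against about 360° in the chair and about 360° in the twist-boat. Counting starts at the starting minimum, in gas-phase electronic energy. The path crosses a saddle point 8.4 kcal/mol above the start. One starting conformer underlies the barrier. The second minimum sits 4.1 kcal/mol above the first. We also write down a return barrier of 4.3 kcal/mol. Other ways out of this chair, and the other chair, were not computed.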